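For the step `O=c1o[cH:1][c:7](-c2ccccc2)[cH:9][cH:3]1.FC(F)(F)[C:4]#[CH:6]>>O=C1O[C@@H:1]2[C:7](c3ccccc3)=[CH:9][C@H:3]1[CH:6]=[C:4]2C(F)(F)F`, which bonds change, how large is the barrier in each of two kinds of calculation, where does the step stand in its class, and what is to be allowed for on a next step of the class?

The step drawn here, read from left to right, is a Diels-Alder reaction of a 2-pyrone with an alkyne.

Two bonds have to be made, C3-C6 and C1-C4, and no bond breaks outright; four further bonds change their order. The pyrone `O=c1[cH:3][cH:9][c:7](-c2ccccc2)[cH:1]o1` is a six-membered ring of five carbons and one oxygen. Going round from the ring oxygen, the ring runs through C1, C7, C9 and C3 to the carbonyl carbon, which closes it back to the oxygen. C1 bears a hydrogen and is bonded to the ring oxygen. C3 bears a hydrogen and is bonded to the carbonyl carbon. C7 bears a phenyl group, and C9 bears a hydrogen. Drawn with localised bonds, the ring has the double bonds C3-C9 and C7-C1, joined by the single bond C9-C7. The alkyne `[CH:6]#[C:4]C(F)(F)F` has the triple bond C6-C4, with the trifluoromethyl group on C4 and a hydrogen on C6. The new bonds therefore pair C3 with the hydrogen-bearing C6, and C1 with the trifluoromethyl-bearing C4. C9-C7 rises to a double bond. C3-C9 and C7-C1 each drop to a single bond. C6-C4 passes from a triple to a double bond. In the product `O=C1O[C@@H:1]2[C:7](c3ccccc3)=[CH:9][C@H:3]1[CH:6]=[C:4]2C(F)(F)F`, a new six-membered carbon ring runs through C1, C7, C9, C3, C6 and C4. C1 and C3 are now bridgeheads joined by three two-atom bridges: C9-C7, C6-C4, and the lactone bridge of ring oxygen and carbonyl carbon.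

Geometries from B3LYP-D3(BJ)/def2-SVP; on them electronic energies in the gas phase, barriers from the separated molecules.

This step's barrier is 12.8 kcal/mol at B3LYP-D3(BJ)/def2-SVP and 17.2 kcal/mol at ωB97M-V/def2-TZVP: it moves by +4.4 kcal/mol.

The class's own record, 77 steps computed alike: a median move of +4.7 kcal/mol, eight of ten from +4.0 kcal/mol to +8.1 kcal/mol: this step lies inside that span.

Add the class's median to a barrier at B3LYP-D3(BJ)/def2-SVP: in eight of ten or more of these steps the sum lay within 3.4 kcal/mol of the barrier at ωB97M-V/def2-TZVP; on a next step of the class allow for as much.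

This step's own sum, 17.5 kcal/mol, misses its barrier at ωB97M-V/def2-TZVP by 0.3 kcal/mol: within the allowance; without the median added the miss is 4.4 kcal/mol; this step is one of the 77 steps counted.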